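`C[C:6](C#N)=[N+:5]=[N-:9].CC[C:4](C)=[S:1]`

Begin with the ring of five reacting atoms at the saddle point, C6, N5, N9, C4 and S1, and read them off the reaction as drawn: `C[C:6](C#N)=[N+:5]=[N-:9].CC[C:4](C)=[S:1]>>CC[C@@:4]1(C)[N:9]=[N:5][C@:6](C)(C#N)[S:1]1`. As drawn, from left to right, this step is a 1,3-dipolar cycloaddition of a diazo compound to a thiocarbonyl group.

What can you see from the structures alone? On the left, C6 carries a methyl group and a cyano group and is bonded to N5, and N5 is bonded to N9. C4 carries a methyl group and an ethyl group and is double-bonded to S1. On the right, S1 is bonded to both C4 and C6, and N9 is bonded to C4. Which bonds must form? Two of them: C6-S1 and N9-C4. What happens to the double bonds at C6 and C4? C6-N5 drops to a single bond, and S1-C4 drops to a single bond.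

Where does the saddle point come from? The saddle point and the minima on both sides were optimised at B3LYP-D3(BJ)/def2-SVP, and every other level you meet here is a single point on those geometries. So you have open questions. How high is the barrier at the geometry's own level? How far does the number differ at the other two levels?

The setting, unless another is named: electronic energy, B3LYP-D3(BJ)/def2-SVP, the gas phase, with a barrier measured from the separated molecules. Take the differences before the barriers themselves. Start with B3LYP/def2-SVP, which keeps the basis set of the geometry's own level. From B3LYP-D3(BJ)/def2-SVP to B3LYP/def2-SVP//B3LYP-D3(BJ)/def2-SVP the barrier, counted from the separated molecules, rises by 8.4 kcal/mol; both barriers are in electronic energy in the gas phase. Next, take B3LYP-D3(BJ)/def2-TZVP, where the basis set is the part of the name that changes. From B3LYP-D3(BJ)/def2-SVP to B3LYP-D3(BJ)/def2-TZVP//B3LYP-D3(BJ)/def2-SVP the barrier, counted from the separated molecules, rises by 2.9 kcal/mol; both barriers are in electronic energy in the gas phase.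

And the barriers themselves, in that same order? Level after level on the same structures (the saddle point and the minima on both sides, from B3LYP-D3(BJ)/def2-SVP), the barrier in electronic energy above the separated molecules in the gas phase reads 3.7 kcal/mol at B3LYP-D3(BJ)/def2-SVP, 12.1 kcal/mol at B3LYP/def2-SVP and 6.6 kcal/mol at B3LYP-D3(BJ)/def2-TZVP.

Now set the product against the two reactants. The calculation gives a reaction energy that comes to -27.5 kcal/mol in electronic energy between the separate, relaxed molecules of the two sides at B3LYP-D3(BJ)/def2-SVP in the gas phase. Beside it stands a reaction energy that comes to -18.3 kcal/mol in electronic energy between the separate, relaxed molecules of the two sides at B3LYP/def2-SVP//B3LYP-D3(BJ)/def2-SVP in the gas phase. The last of the three levels has a reaction energy that comes to -24.0 kcal/mol in electronic energy between the separate, relaxed molecules of the two sides at B3LYP-D3(BJ)/def2-TZVP//B3LYP-D3(BJ)/def2-SVP in the gas phase. Outside that comparison, ωB97M-V/def2-TZVP, which benchmarks usually find more accurate, gives this step a reaction energy of -33.8 kcal/mol on the same geometries. ωB97M-V/def2-TZVP also gives this step a barrier of 7.5 kcal/mol, though there it is not clearly the better level.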